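In the drawn structures, `Oc1cc2c([c:1]c1OC[CH:8]=[CH2:9])C[C@@]1(O)COc3ccccc3[C@@H]21>>Oc1cc2c([c:1]3c1OC[CH:8][CH2:9]3)C[C@@]1(O)COc3ccccc3[C@@H]21`, C1 is the aromatic carbon that carries the unpaired electron. One of its ring neighbours bears the oxygen of an allyl group, and the next ring carbon beyond that one bears a hydroxyl group. The other ring neighbour of C1 is a fusion carbon bearing a methylene group. From the oxygen, the allyl group runs through a methylene group to C8, which carries one hydrogen and is doubly bonded to the terminal methylene carbon C9. This is a six-membered ring closure by an aryl radical onto an allyl group. C9-C1 forms, and C9-C8 falls to a single bond. In the product, the unpaired electron stands on C8, and C9 has become a ring methylene group. Two questions about geometry arise from this drawing. How far apart are C1 and C9 in the transition structure? Has the carbon-carbon double bond there stretched appreciably, or does its change appear only in the product? The reactant has a C9-C8 distance of 1.32 Å in the path's first minimum. The transition state shows a C9-C1 separation of 2.33 Å in the transition state and C9-C8 measuring 1.34 Å at the saddle point. The product shows C9-C1 at 1.51 Å at the path's end and C9-C8 measuring 1.48 Å at the path's product end. How high is the barrier to this ring closure, and where does the step finish in energy? For these two numbers, barriers count from the minimum on the reactant side, in gas-phase electronic energy. Energies and structures were obtained with OrbMol v2 (a neural network potential). The ring closure faces a 6.9 kcal/mol barrier. The step closes with a -39.4 kcal/mol reaction energy, from one end of the path to the other. One starting conformer underlies the barrier. The potential mimics ωB97M-V/def2-TZVPD.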